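Look at what sits on the reacting atoms as drawn. Both reactions start from the same azide, `C[Si](C)(C)[N:4]=[N+:6]=[N-:9]`, whose N4 carries the trimethylsilyl group, and each adds it across a terminal alkene: `C[Si](C)(C)[N:4]=[N+:6]=[N-:9].C=CC[CH:2]=[CH2:5]>>C=CC[C@@H:2]1[N:4]([Si](C)(C)C)[N:6]=[N:9][CH2:5]1` for the allyl member and `C[Si](C)(C)[N:4]=[N+:6]=[N-:9].COC(=O)O[CH:2]=[CH2:5]>>COC(=O)O[C@H:2]1[N:4]([Si](C)(C)C)[N:6]=[N:9][CH2:5]1` for the methoxycarbonyloxy member. N4-C2 and N9-C5 form, and the product is a five-membered ring holding N4, N6, N9, C5 and C2. C5 is a methylene end in both alkenes. The change sits directly on C2, an alkene carbon that gains a bond. In the allyl member C2 carries a three-carbon chain ending in a second double bond. In the methoxycarbonyloxy member C2 carries an oxygen, and that oxygen is bonded to the carbonyl carbon of a methyl carbonate.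

From these structures the forecaster reasoned that the allyl group would behave like a plain alkyl chain. It expected that alkene to be a sluggish partner for an azide. The forecaster reasoned that the carbonate oxygen would still donate into the double bond and would build electron density at C5. The forecaster thought that this should make C5 a better nucleophile toward N9 and should lower the barrier. It also judged that the carbonyl would temper the donation. The forecaster expected the methoxycarbonyloxy member to have the lower barrier, and it guessed a size for the gap.

Unless something else is named, an energy here is an electronic energy at ωB97M-V/def2-TZVP on geometries from B3LYP-D3(BJ)/def2-SVP in the gas phase and a barrier is counted from the separated molecules. The blind forecast that the methoxycarbonyloxy member would have the lower barrier holds: the barrier in electronic energy above the separated molecules at ωB97M-V/def2-TZVP//B3LYP-D3(BJ)/def2-SVP in the gas phase for the methoxycarbonyloxy member, 20.6 kcal/mol, is lower than that for the allyl member, 22.3 kcal/mol. As to the size of the gap, the blind forecast of 2.5 kcal/mol for the gap by which the methoxycarbonyloxy member would lie below the other, both barriers taken in electronic energy above the separated molecules at ωB97M-V/def2-TZVP//B3LYP-D3(BJ)/def2-SVP in the gas phase, came out 0.8 kcal/mol too large, which counts as a hit. In the calculation, the barrier in electronic energy above the separated molecules at ωB97M-V/def2-TZVP//B3LYP-D3(BJ)/def2-SVP in the gas phase of the methoxycarbonyloxy member lies 1.7 kcal/mol below that of the allyl member.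

Now to the transition states, where the reacting atoms form a ring of five atoms in each member. The varied group stands on C2. The bond to ask about is N4-C2. Bond orders are Wiberg bond orders in the IAO basis, at B3LYP-D3(BJ)/def2-SVP. The two members are about the same in the N4-C2 distance, the share of its change in bond order that N4-C2 has made and the share of its change in bond order that N9-C5 has made, all at the transition state.

N9-C5 is the other new bond, joining the end nitrogen of the azide to C5. Across the two members, N9-C5 at the transition state of the methoxycarbonyloxy member, 2.06 Å, is shorter than that bond at the transition state of the allyl member, 2.10 Å. Within the allyl member, N4-C2 at the transition state of the allyl member, 2.12 Å, and N9-C5, 2.10 Å, are about the same. Within the methoxycarbonyloxy member, N9-C5 at the transition state of the methoxycarbonyloxy member, 2.06 Å, is shorter than N4-C2, 2.11 Å. Along the path, the transition state is early in both members.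

As for where the step ends, the reaction energy in electronic energy between the separate, relaxed molecules of the two sides at ωB97M-V/def2-TZVP//B3LYP-D3(BJ)/def2-SVP in the gas phase for the methoxycarbonyloxy member, -30.2 kcal/mol, is lower than that for the allyl member, -25.7 kcal/mol. Beside these stands a second pair of barriers: the barrier in electronic energy above the separated molecules at B3LYP-D3(BJ)/def2-SVP in the gas phase for the allyl member, 16.3 kcal/mol, is higher than that for the methoxycarbonyloxy member, 14.0 kcal/mol.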